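In the reactant `[H]/N=[C:9](/C)[O:3][CH:6]=O` the carbon C9 carries three neighbours: an imine nitrogen joined to it by a double bond, a methyl group, and the oxygen O3. That oxygen links C9 to the formyl carbon C6, which bears a second oxygen by a double bond and the hydrogen H6. The products are the imine `[H]/N=C/C` and `O=C=O`.

Which bonds have to change? C9-H6 forms, while C6-H6 breaks and C9-O3 breaks. O3 stays on C6 and leaves with it. The reacting atoms C9, O3, C6 and H6 close a ring of four atoms at the transition state.

What would one expect from these structures alone? The forecaster reasoned that a hydrogen shift through so tight a ring should have poor orbital overlap, so that the barrier should be high. It reasoned that the nitrogen on C9 could feed its lone pair into that carbon, so that C9 should tolerate positive character once O3 pulls away. The formate part was thought to become carboxylate-like, and its hydrogen would then act as a hydride donor toward C9. The forecaster concluded that the bond from C9 to O3 should loosen ahead of the hydrogen transfer. It pictured a single transition state on a path that would still run in two stages, the stretching of the carbon-oxygen bond and then the migration of the hydrogen. The forecaster argued that the four-centre arrangement should need all three bonds partly changed at once, so that the transition state would be central.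

Two conventions come in ahead of the numbers. For the energies, what follows is electronic energy at B3LYP-D3(BJ)/def2-SVP in the gas phase wherever nothing else is named, with each barrier counted from the minimum at the reactant end of the path. For the bonds, bond orders are Wiberg bond orders in the IAO basis and charges are IAO charges.

Where do the four ring atoms stand at the reactant end of the stretch? The hydrogen and its two carbons are the thing to look at: at 1% of the stretch of the path in which the bonds change the electronic energy at B3LYP-D3(BJ)/def2-SVP in the gas phase is 12.2 kcal/mol above the minimum at the reactant end of the path, with C9-H6 at 2.14 Å (bond order 0.01), C6-H6 at 1.12 Å (0.88), C9-O3 at 1.54 Å (0.81).

How high is the top of the path? The calculation finds a barrier in electronic energy above the minimum at the reactant end of the path at B3LYP-D3(BJ)/def2-SVP in the gas phase that comes to 54.4 kcal/mol. On the same geometries the second level gives a barrier in electronic energy above the minimum at the reactant end of the path at ωB97M-V/def2-TZVP//B3LYP-D3(BJ)/def2-SVP in the gas phase that comes to 59.7 kcal/mol. On the height: the blind forecast of 48.0 kcal/mol for the barrier in electronic energy above the minimum at the reactant end of the path at B3LYP-D3(BJ)/def2-SVP in the gas phase lies 6.4 kcal/mol under the calculated value.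

Where on the path does that top lie? The transition state lies at 64% of the stretch of the path in which the bonds change. The blind forecast that the transition state would be central holds: judged by how far the bond changes have come, the transition state is central.

Do the bonds change one after the other? The carbon-oxygen bond is taken up here: C9-O3 reaches half of its change at 42% of the stretch of the path in which the bonds change. For the bond that the hydrogen leaves, C6-H6 reaches half of its change at 70% of that stretch. As for the sequence, the blind forecast that C9-O3 would change before C6-H6 along the path holds: along the path C9-O3 changes before C6-H6. The new bond to hydrogen is placed relative to the carbon-oxygen bond as well: along the path C9-O3 changes before C9-H6.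

How is the path divided? Regarding its shape, the blind forecast that the path would run in two stages does not hold: the path runs in one stage.

What does the molecule look like beyond the top, on the way to the imine and its partner? The position of H6 between C6 and C9 is what to watch, and at 75% of the stretch of the path in which the bonds change the electronic energy at B3LYP-D3(BJ)/def2-SVP in the gas phase is 47.2 kcal/mol above the minimum at the reactant end of the path, with C9-H6 at 1.36 Å (bond order 0.54), C6-H6 at 1.46 Å (0.30), C9-O3 at 2.13 Å (0.12).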